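On seeing the diimine `[H]/N=C/C=N/[H]` beside the allene `C=C=CC`, the forecaster thought of a group transfer in a six-membered cycle. The forecaster reasoned that two things should make such a transition state costly. It expected the single bond between the two imine carbons to need much stretching, and it expected the conjugation of the two imine units to fade in the process. It also reasoned that the transferred hydrogen would leave a strong bond at an allene carbon, and that its acceptor carbon would become receptive only as the neighbouring carbon-carbon bond weakened. The forecaster argued that the compensating gains would arrive only as the cycle closed. The forecaster judged that the methyl group and the imine nitrogen should offer only minor help. For the hydrogen, the forecaster assumed donor and acceptor carbons of like type and a reaction near thermoneutral. It therefore expected the hydrogen near the middle between the two carbons, somewhat closer to the donor, and it expected a central transition state.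

The drawn structures fix what has to change. The labelled reaction is `[H]/N=[CH:3]/[CH:8]=N/[H].C[CH:1]=[C:7]=[CH2:4]>>[H]/N=[CH:3]/[CH:1](C)[C:7]#[CH:4].N=[CH2:8]`. C1-C3 forms and C8-C3 breaks. C4-H4 breaks and H4-C8 forms. The six atoms C1, C3, C8, H4, C4 and C7 make up the ring of the transition state. The products are the alkynyl imine `[H]/N=C/C(C)C#C` and the small imine `C=N`.

At the saddle point the calculation gives 1.40 Å for H4-C8 and 1.77 Å for C1-C3 and 1.32 Å for C4-H4 and 1.81 Å for C8-C3 at the transition state. A note on definitions comes next: charges are IAO charges and bond orders are Wiberg bond orders in the IAO basis, at B3LYP-D3(BJ)/def2-SVP on the data set's geometries. For the carbon skeleton of the former allene the calculation gives a C4-C7 bond order of 2.33 at the transition state and a C1-C7 bond order of 1.26. On the two forming bonds: the bond order of H4-C8 at the transition state, 0.40, is smaller than that of C1-C3, 0.67. On the two breaking bonds: the bond order of C4-H4 at the transition state, 0.45, is smaller than that of C8-C3, 0.61. In terms of each bond's share of its change, C1-C3 stands at 69% of its change in bond order at the transition state, and C8-C3 stands at 41% of its change in bond order. For the two bonds to hydrogen, H4-C8 stands at 43% of its change in bond order, and C4-H4 stands at 52% of its change in bond order. Over the whole set, the four forming and breaking bonds have made 51% of their change in bond order on average. The calculation also gives a synchronicity of 0.88 at the transition state. The charges it assigns include 0.19 e on H4 at the transition state and -0.27 e on C4.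

The question of height needs a convention: the level is B3LYP-D3/TZVP in the gas phase and the energies are given in electronic energy, unless something else is named; a barrier is counted from the separate reactants, each as the data set optimised it on its own. The saddle point and the energies, at B3LYP-D3/TZVP, come from the RGD1 data set, which assigned the saddle point to this reaction with a trained classifier and reports no path followed from it at a DFT level; ours, on the data set's geometries, are the bond orders and charges, at B3LYP-D3(BJ)/def2-SVP. The calculation gives an 84.0 kcal/mol barrier in electronic energy at B3LYP-D3/TZVP in the gas phase (above the separate reactants, each as the data set optimised it on its own). For the balance of the two sides it gives a reaction energy in electronic energy at B3LYP-D3/TZVP in the gas phase (between the molecules of the two sides, each as the data set optimised it on its own) that comes to 8.6 kcal/mol. At this level, the reaction is more uphill than the near-thermoneutral one that the forecaster assumed. The back reaction has a 75.4 kcal/mol reverse barrier in electronic energy at B3LYP-D3/TZVP in the gas phase (above the separate products, each as the data set optimised it on its own).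

The verdicts can now be taken item by item. On the barrier: the blind forecast of 56.0 kcal/mol for the barrier in electronic energy at B3LYP-D3/TZVP in the gas phase (above the separate reactants, each as the data set optimised it on its own) was 28.0 kcal/mol too low. On the forming bond to hydrogen: the blind forecast of 1.44 Å for H4-C8 at the transition state was 0.04 Å too long, which counts as a hit. On the breaking bond to hydrogen: the forecast of 1.34 Å for C4-H4 was 0.02 Å too long, which counts as a hit. On the position of the transition state: the blind forecast that the transition state would be central holds: the saddle point is central.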